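What do the drawn structures say before any number is asked for? In `C[NH:7][C:8]#N` the nitrogen N7 carries a methyl group and a hydrogen, and it is bonded to C8, the carbon of a cyano group. In `C/[CH:3]=[CH:4]\N` the double bond C4-C3 has a methyl group on C3 and an amino group on C4. The product `C[CH:3]([C:8]#N)[CH:4](N)[NH:7]C` has the cyano carbon on C3 and the methylamino nitrogen on C4. So C8-C3 forms, N7-C4 forms, N7-C8 breaks, and C4-C3 drops to a single bond. The reacting atoms C3, C4, N7 and C8 make up a ring of four atoms at the transition state.

What would one expect from this alone? The forecaster reasoned that the amino group pushes electron density onto C3, so that C3 should reach for C8 at the outset. It reasoned that the bond from N7 to C8 would loosen as density flows through the cyano group toward N7. The forecaster pictured C4 as turning iminium-like, and it thought that N7 would swing over to C4 only once it had come away from C8. The path was therefore expected to run over one transition state in two stages: carbon-carbon bond making with nitrogen-carbon bond breaking, then nitrogen-carbon bond making. The forecaster judged that the transition state should be central. It argued that breaking a nitrogen-carbon single bond without any stabilisation of charge should be costly, so the barrier was expected to be high.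

Before a sceptic accepts any figure, two conventions have to be known. On the energies: what follows is electronic energy at B3LYP-D3(BJ)/def2-SVP in the gas phase wherever nothing else is named, with each barrier counted from the complex of the two partners. On the measures of bonding: the bond orders are of Wiberg's kind, in the IAO basis and the charges are IAO charges.

Now to the path itself. Which of the three contacts shows bonding while the energy is still on its way up? The calculation finds that at 26% of the stretch of the path in which the bonds change the electronic energy at B3LYP-D3(BJ)/def2-SVP in the gas phase is 42.4 kcal/mol above the complex of the two partners, with C8-C3 at 1.84 Å (bond order 0.49), N7-C4 at 2.46 Å (0.08), N7-C8 at 1.44 Å (0.97). Where along this stretch does the top lie? Here the transition state comes at 48% of the stretch of the path in which the bonds change. Regarding that location, the blind forecast that the transition state would be central holds: judged by how far the bond changes have come, the transition state is central.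

How high is the top? The optimised saddle point stands for a barrier of 47.1 kcal/mol in electronic energy above the complex of the two partners at B3LYP-D3(BJ)/def2-SVP in the gas phase. A second functional on the same geometry yields a barrier of 49.9 kcal/mol in electronic energy above the complex of the two partners at ωB97M-V/def2-TZVP//B3LYP-D3(BJ)/def2-SVP in the gas phase. On the height: the blind forecast of 38.0 kcal/mol for the barrier in electronic energy above the complex of the two partners at B3LYP-D3(BJ)/def2-SVP in the gas phase came out 9.1 kcal/mol too low.

What remains to be looked at beyond the top is the nitrogen N7, with its old partner and its new one. Close to the product end, at 97% of the stretch of the path in which the bonds change the electronic energy at B3LYP-D3(BJ)/def2-SVP in the gas phase is 9.8 kcal/mol above the complex of the two partners, with C8-C3 at 1.47 Å (bond order 1.02), N7-C4 at 1.50 Å (0.94), N7-C8 at 2.19 Å (0.11).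

Do the bonds change one by one? For the carbon-carbon bond and the new nitrogen-carbon bond, along the path C8-C3 changes before N7-C4. Against the bond that breaks, along the path C8-C3 changes before N7-C8. As to the two bonds at N7, the blind forecast that N7-C8 would change before N7-C4 along the path stays open: the calculation does not settle it. The forecast that the path would run in two stages does not hold: along the path the bonds change in one stage.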